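The forecaster could see the two structures of this step, the list of bonds that change, the level and the medium, and it could see no number from the calculation. The step as drawn is `CCOC(=O)[c:5]1[cH:4][cH:8][cH:2][c:3]([O:10][CH2:1][CH:6]=[CH2:7])[cH:12]1>>CCOC(=O)[C:5]1=[CH:4][CH:8]=[CH:2][C:3](=[O:10])[C@@H:12]1[CH2:7][CH:6]=[CH2:1]`. As drawn, from left to right, this step is a Claisen-type [3,3]-sigmatropic rearrangement of an allyl vinyl or allyl aryl ether, sulfide or amine.

Read the drawing from the left. The ring holds six carbons. O10 sits on ring carbon C3, and the allyl group hangs on O10 through C1. The ethyl ester sits on C5, and C12 lies between C3 and C5. On the right the ring still holds those six carbons, but C3 is now a ketone carbon and C12 carries the allyl group through C7. The new bond is C12-C7, and O10-C1 breaks. C3-O10 rises to a double bond, and C12-C3 drops to a single bond. In the allyl part, C6-C7 drops to a single bond and C1-C6 rises to a double bond. The atoms O10, C1, C6, C7, C12 and C3 make up the ring in which all this happens.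

From these structures the forecaster reasoned that the ring would give up its aromatic stabilization on the way to the dienone. It expected a heavier penalty here than for a simple allyl vinyl ether, and it expected the barrier to stand above that case. The forecaster thought the ester group would pull some electron density out of the ring. That should make the attack of the allyl end on C12 slightly harder. The forecaster expected the carbon-oxygen bond to be somewhat further along than the carbon-carbon bond. It reasoned that the oxygen lone pairs would ease the loosening of that bond. The forecaster argued that the cost of losing the aromatic ring would push the transition state toward the product. It also judged that both bonds would still be some way from complete, and it concluded that the transition state would be central. The forecaster guessed a figure for the barrier and one for each of the two lengths.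

Now to the energies of the step. For all of them, barriers are counted from the reactant at its lowest located minimum; unless something else is named they are given in electronic energy, in the gas phase, at ωB97M-V/def2-TZVP//B3LYP-D3(BJ)/def2-SVP. The two sides of the step lie apart by a 9.6 kcal/mol reaction energy in electronic energy between the separate, relaxed molecules of the two sides at ωB97M-V/def2-TZVP//B3LYP-D3(BJ)/def2-SVP in the gas phase. The climb to the saddle point comes out as a barrier of 39.5 kcal/mol in electronic energy above the reactant at its lowest located minimum at ωB97M-V/def2-TZVP//B3LYP-D3(BJ)/def2-SVP in the gas phase. The blind forecast of 36.0 kcal/mol for the barrier in electronic energy above the reactant at its lowest located minimum at ωB97M-V/def2-TZVP//B3LYP-D3(BJ)/def2-SVP in the gas phase came out 3.5 kcal/mol too low.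

The saddle point has the chair shape, with the six atoms of the reacting ring lying roughly as in the chair form of cyclohexane. The ether bond starts with O10-C1 at 1.42 Å at the reactant end of the path and stands with O10-C1 at 2.12 Å at the transition state. On this bond, the forecast of 1.90 Å for O10-C1 came out 0.22 Å too short. The new carbon-carbon bond appears with C12-C7 at 2.18 Å. The forecast of 2.20 Å for C12-C7 came out 0.02 Å too long, which counts as a hit. The path ends with C12-C7 at 1.57 Å at the product end of the path.

The next question is how the electrons are shared out at the saddle point. The bond orders are of Wiberg's kind, in the IAO basis and the charges are IAO charges, at B3LYP-D3(BJ)/def2-SVP. Around the oxygen the calculation has a bond order of 1.44 for C3-O10 at the transition state and a bond order of 1.18 for C12-C3. The allyl part shows a bond order of 1.51 for C1-C6 and a bond order of 1.42 for C6-C7. Along the ring come a bond order of 1.22 for C5-C12, a bond order of 1.19 for C3-C2 and a bond order of 1.58 for C2-C8. The remaining ring bonds carry a bond order of 1.29 for C8-C4 and a bond order of 1.51 for C4-C5.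

The charges can be read in pairs. The oxygen carries a charge of -0.33 e on O10 at the reactant end of the path and then a charge of -0.44 e on O10 at the transition state. Its old partner carries a charge of -0.04 e on C1 at the reactant end of the path and then a charge of -0.15 e on C1 at the transition state. The allyl end that attacks the ring has a charge of -0.29 e on C7 at the reactant end of the path and then a charge of -0.20 e on C7 at the transition state. The ring carbon under attack has a charge of -0.15 e on C12 at the reactant end of the path and then a charge of -0.15 e on C12 at the transition state.

How far have the two main bonds come at the saddle point? Their own values are a bond order of 0.37 for C12-C7 and a bond order of 0.30 for O10-C1. C12-C7 has made 40% of its change in bond order. O10-C1 has made 69% of its change in bond order. At the transition state, C12-C7 is less advanced than O10-C1. Along the path the bonds change in one stage. On average the two forming and breaking bonds stand at 54% of their change in bond order at the transition state. The blind forecast that the transition state would be central holds: the transition state is central.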